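`FC(F)(F)[C:9]([O:2][C@H:4](Cc1ccccc1)[CH:8]=[CH2:7])=[NH:6]`

N6-C7 and O2-C4 are the bonds to be made and broken in `FC(F)(F)[C:9]([O:2][C@H:4](Cc1ccccc1)[CH:8]=[CH2:7])=[NH:6]>>FC(F)(F)[C:9](=[O:2])[NH:6][CH2:7]/[CH:8]=[CH:4]\Cc1ccccc1`. The step drawn here, read from left to right, is a [3,3]-sigmatropic rearrangement of an allylic imidate to an amide (the Overman type).

Which of the two is new, and which is gone? N6-C7 is the new bond on the product side. O2-C4 stands only on the reactant side.

What is the molecule on the left? Its centre is C9, which carries a trifluoromethyl group, a double bond to N6 and a single bond to O2. N6 bears one hydrogen and nothing else beyond C9. O2 is bonded to C4, a stereocentre that carries one hydrogen, a benzyl group and C8. C8 is joined by a double bond to C7, a methylene end.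

What is the molecule on the right? It is an amide with the trifluoromethyl group on its carbonyl carbon, C9. C9-O2 rises to a double bond, and N6-C9 drops to a single bond. N6 is now bonded to C9, to C7 and to one hydrogen.

What has become of the three-carbon chain C4, C8, C7? C8-C7 drops to a single bond, and C4-C8 rises to a double bond. C7 is now a methylene carbon between N6 and C8. C4 has no oxygen on it and is a stereocentre no longer. The new double bond is drawn cis, with C7 on C8 and the benzyl group on C4 on the same side.

Electronic energies in the gas phase are used throughout; the geometries come from B3LYP-D3(BJ)/def2-SVP and stay the same at both levels; a reaction energy is the difference between the reactant and the product, each at its lowest located minimum. At B3LYP-D3(BJ)/def2-SVP this step's reaction energy is -18.3 kcal/mol; at B3LYP-D3(BJ)/def2-TZVP it is -17.3 kcal/mol; the shift is +1.0 kcal/mol. For this class (279 counted steps), the same change of level shifts the reaction energy by +1.6 kcal/mol in the median, by +0.6 kcal/mol to +2.5 kcal/mol in eight of ten; this step, one of those counted, lies inside that span. As to a further step of the class, add 1.6 kcal/mol to the value at B3LYP-D3(BJ)/def2-SVP, and the result estimates that step's reaction energy at B3LYP-D3(BJ)/def2-TZVP, allowing 1.0 kcal/mol, as far as that span reaches from the median; such a margin covers the move from one level to the other and says nothing of the error left at the second. On this step: -18.3 kcal/mol plus 1.6 kcal/mol gives -16.7 kcal/mol, where B3LYP-D3(BJ)/def2-TZVP gives -17.3 kcal/mol, 0.6 kcal/mol away, inside the margin.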